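The single change between the two reactions sits on the alkyne partner: `[CH:8]#[C:5]COC` carries a methoxymethyl group on C5, and `C#COCC` carries an ethoxy group on that same carbon. The other partner, `C[N-][N+]#Cc1ccccc1`, is common to both. For the methoxymethyl member the reaction is drawn as `C[N-:9][N+:4]#[C:1]c1ccccc1.COC[C:5]#[CH:8]>>COC[c:5]1[c:1](-c2ccccc2)[n:4][n:9](C)[cH:8]1`, and the ethoxy member is drawn the same way with its own group on C5. Two bonds form, C1-C5 and N9-C8, and the five atoms C1, C5, C8, N9 and N4 end up in one ring. The varied group stands directly on C5, an atom that gains a bond: the atom joined to C5 is a methylene carbon in one member and an oxygen in the other. C8 carries a hydrogen in both members. What does this one exchange do to the barrier? Does it touch the bond at C5 alone, or the bond at C8 as well?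

Energies need a common footing: barriers are counted from the complex of the two partners; unless something else is named they are given in electronic energy, in the gas phase, at ωB97M-V/def2-TZVP//B3LYP-D3(BJ)/def2-SVP. In the calculation, going from the methoxymethyl member to the ethoxy member raises the barrier in electronic energy above the complex of the two partners at ωB97M-V/def2-TZVP//B3LYP-D3(BJ)/def2-SVP in the gas phase by 1.9 kcal/mol, from 9.4 kcal/mol to 11.3 kcal/mol. A second pair of barriers stands beside these two. The calculation also yields a barrier of 7.4 kcal/mol in electronic energy above the complex of the two partners at B3LYP-D3(BJ)/def2-SVP in the gas phase for the methoxymethyl member. Next to it stands a barrier of 10.4 kcal/mol in electronic energy above the complex of the two partners at B3LYP-D3(BJ)/def2-SVP in the gas phase for the ethoxy member.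

Now the two transition states, taken one at a time. For what comes next, by bond order is meant the Wiberg bond order in the IAO basis, by charge the IAO charge, at B3LYP-D3(BJ)/def2-SVP. The group stands on C5. The bond to ask about is C1-C5, with N9-C8 beside it. Has either bond come further than the other in the methoxymethyl member? At the transition state of the methoxymethyl member, N9-C8 and C1-C5 are about equally far along. And in the ethoxy member? C1-C5 and N9-C8 are about equally far along at the transition state of the ethoxy member. As for the position on the path, the transition state is early in both members. Set side by side, the two members are about the same in the mean share of their change in bond order that the two forming bonds have made, the charge on C1, the charge on N9 and the synchronicity, all at the transition state.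

Where does each path end? It ends at `COC[c:5]1[cH:8][n:9](C)[n:4][c:1]1-c1ccccc1` in one member and at `CCO[c:5]1[cH:8][n:9](C)[n:4][c:1]1-c1ccccc1` in the other, each with a methyl group on N9 and a phenyl group on C1. By the calculation, the reaction energy in electronic energy between the minima at the two ends of the path at ωB97M-V/def2-TZVP//B3LYP-D3(BJ)/def2-SVP in the gas phase for the methoxymethyl member, -110.5 kcal/mol, is higher than that for the ethoxy member, -112.0 kcal/mol.

What charge sits on C5, the carbon that bears the group? In the computed structures, the charge on C5 at the transition state of the methoxymethyl member, -0.08 e, is more negative than that at the transition state of the ethoxy member, 0.12 e. And on C8, the carbon with the hydrogen? The calculation then has it that the charge on C8 at the transition state of the methoxymethyl member, -0.22 e, is more positive than that at the transition state of the ethoxy member, -0.33 e. Does the charge on C8 go along with the barrier in this pair? In this pair the lower barrier in electronic energy above the complex of the two partners at ωB97M-V/def2-TZVP//B3LYP-D3(BJ)/def2-SVP in the gas phase goes with the less negative charge on C8 at the transition state.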